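`COC(=O)O[C:8]1=[CH:9][C@H:7]2CC[C@@H:5]1[C:1]2=[O:3]`

A methyl carbonate group sits on C8, joined to it through an oxygen atom, and that is the one substituent on the reacting carbons besides hydrogen. C8 is bonded to C5 and carries a double bond to C9. C9 carries one hydrogen and is bonded to C7. C5 and C7 each carry one hydrogen, and each is bonded to a methylene group of a two-carbon chain that links them. C1 is the carbonyl carbon, bonded to C5 and C7, with O3 as its oxygen. The step as drawn runs `COC(=O)O[C:8]1=[CH:9][C@H:7]2CC[C@@H:5]1[C:1]2=[O:3]>>COC(=O)O[C:8]1=[CH:5]CC[CH:7]=[CH:9]1.[C-:1]#[O+:3]`. As drawn, from left to right, this step is a cheletropic loss of carbon monoxide from a cyclic ketone to a diene.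

The ketone holds a six-membered carbon ring spanned by a one-carbon bridge. That bridge is C1, and C5 and C7 are the bridgeheads. Two bonds break in this step: C7-C1 breaks, and C5-C1 breaks. None forms. The bridge leaves as carbon monoxide, and C1-O3, a double bond in the ketone, is drawn as a triple bond in that molecule.

The six-membered ring stays behind, and its bonds are redrawn. C7-C9 rises to a double bond. C8-C5 rises to a double bond. C9-C8 drops to a single bond. The four carbons C5, C8, C9 and C7 now make up the diene, with C8 and C9 at its inner positions and C5 and C7 at its ends. The methyl carbonate group stays on C8 and none of its bonds changes as drawn, so in the product it sits on an inner carbon of the diene. The two methylene groups still link C5 and C7.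

The two breaking bonds differ in their surroundings as drawn. C5 stands next to C8, the carbon with the methyl carbonate group. C7 stands next to C9, the carbon with a hydrogen. What share of their change have C7-C1 and C5-C1 made by the time the path reaches its saddle point?

At B3LYP-D3(BJ)/def2-SVP in the gas phase: electronic energies, counted from the minimum at the reactant end of the path; a bond's progress is the share made of its change in Wiberg bond order between the path's two ends. The barrier comes to 33.9 kcal/mol, the reaction energy to +6.5 kcal/mol. The saddle point in numbers: C7-C1 2.10 Å (bond order 0.40) and C5-C1 2.11 Å (bond order 0.40). On the mean the two breaking bonds have come 57% of their way at the saddle point; the 333 steps of its class computed alike show a median of 58%, eight of ten between 56% and 60%: this step lies at the lower edge of that span, within a point of its end. These steps split at their median reaction energy, +28.4 kcal/mol: the less uphill half has its saddle points at a median of 57%, the other half at 58%: within a point of each other: in this class the two halves do not part; this step is of the less uphill half. The 87 classes computed alike, cut in three by their median reaction energies: in the most downhill third (-107.9 kcal/mol to -31.5 kcal/mol) the classes' saddle points lie at a median of 27%, in the middle third at 39%, in the third at the uphill end (-9.5 kcal/mol to +39.7 kcal/mol) at 51%; this step's class, at +28.4 kcal/mol, is of the last third; for related steps textbooks know this direction, the more downhill the earlier the saddle point, as the Hammond postulate. In this step's class the bonds have come within 2 points of the class's median in eight of ten or more of the steps: so much to allow for on a next step of the class.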